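`C[C:9]([CH3:1])=[CH:3][CH-:8][N+:4]#[C:7]CC#N>>C[C:9](=[CH2:1])/[CH:3]=[CH:8]\[N:4]=[CH:7]\CC#N`

`C[C:9]([CH3:1])=[CH:3][CH-:8][N+:4]#[C:7]C#N>>C[C:9](=[CH2:1])/[CH:3]=[CH:8]\[N:4]=[CH:7]\C#N`

The two reactions drawn here belong to one class: read from left to right, each is a [1,6] shift of hydrogen from a methyl group, cis to the dipole on the far carbon of the vinyl group, to the nitrile carbon of a C-vinyl nitrile ylide, giving a 2-azatriene.

One group separates the two structures: the substituent on C7, a cyanomethyl group in the cyanomethyl member and a cyano group in the cyano member. Each reactant is an open chain with two formal charges, negative on C8 and positive on N4, and with a triple bond joining N4 to C7. C8 is bonded to C3, and C3 is double-bonded to C9, which bears two methyl groups. C1 is the carbon of one of these methyl groups, and H1 is one of its hydrogens. The same bonds change in both reactions. H1-C7 forms and H1-C1 breaks. C1-C9 rises to a double bond, C3-C8 rises to a double bond, and C9-C3 drops to a single bond. The changed group stands on C7, the atom that receives H1, and thus directly on a reacting atom. In the cyano member a nitrile carbon is bonded to C7; in the cyanomethyl member a methylene carbon stands between C7 and the nitrile carbon. The products are uncharged chains with double bonds between C1 and C9, C3 and C8, and N4 and C7, and with the former H1 on C7 beside the unchanged group.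

The kind of energy and the medium stay the same throughout: electronic energy, in the gas phase; for either member a barrier is the height above the reactant at its lowest located minimum; which barrier is the lower is said only for gaps over 1.0 kcal/mol; the energies at both levels rest on the geometries optimised at B3LYP-D3(BJ)/def2-SVP. At B3LYP-D3(BJ)/def2-SVP, the cyanomethyl member has a barrier of 15.0 kcal/mol and the cyano member one of 13.5 kcal/mol; between the two lies a gap of 1.5 kcal/mol, the cyano member being the lower. At ωB97M-V/def2-TZVP the calculation gives 18.5 kcal/mol for the cyanomethyl member and 16.2 kcal/mol for the cyano member; the cyano member's is the lower by 2.3 kcal/mol. Set against B3LYP-D3(BJ)/def2-SVP, ωB97M-V/def2-TZVP moves the cyanomethyl member's barrier by +3.5 kcal/mol and the cyano member's by +2.7 kcal/mol: the gap (the cyano member's barrier less the cyanomethyl member's) goes from -1.5 kcal/mol to -2.3 kcal/mol and so moves by 0.8 kcal/mol. For the 123 pairs counted in this class, which 113 reactions make up, a gap moves by 0.4 kcal/mol in the median where a barrier moves by 2.9 kcal/mol (sizes alone), and by 0.7 kcal/mol or less in eight pairs of ten; the order that is called at B3LYP-D3(BJ)/def2-SVP, in 40 pairs, stands at ωB97M-V/def2-TZVP in 31, is turned round in none and is too close to call in 9; this pair is among those counted. For a further pair of this class, what the gap is at B3LYP-D3(BJ)/def2-SVP serves as the estimate at ωB97M-V/def2-TZVP, and eight of ten stay within 0.7 kcal/mol of that; a single barrier is another matter: its median move, 2.9 kcal/mol, is at least twice the gap's, 0.4 kcal/mol; the 0.7 kcal/mol comes from the spread of the gaps' moves and says nothing of the error of either level. This pair's own move of the gap, 0.8 kcal/mol, lies beyond the 0.7 kcal/mol that covers eight cases of ten; the cyano member has the lower barrier at B3LYP-D3(BJ)/def2-SVP and at ωB97M-V/def2-TZVP alike: the order holds.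

How often such an estimate holds was counted on some computed cases of the class; for further cases it may hold less often.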